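Let us start at the board with `C/[N:2]=[C:9](C)/[CH:6]=[C:8](\C)O` and read off what sits where. N2 carries a methyl group and is doubly bonded to C9. C9 bears a methyl group of its own and is singly bonded to C6, the one reacting carbon that holds a hydrogen. C6 is doubly bonded to C8, and C8 carries both a methyl group and a hydroxyl group. These four atoms make a chain, with N2 at one end and C8 at the other.

Now we draw the product, `C[N:2]1[C:9](C)=[CH:6][C:8]1(C)O`. The bond C8-N2 forms, so the chain closes on itself. In the drawing C8-C6 drops to a single bond, C9-C6 rises to a double bond, and C9-N2 drops to a single bond. The hydroxyl group and the methyl group stay on C8, which now has four single bonds. At the saddle point the reacting atoms form a ring of four atoms.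

Here is what we want from this step. The saddle point and the minima on both sides of it were optimised at B3LYP-D3(BJ)/def2-SVP, and every other level is a single point on those geometries. How high is the barrier at the geometry's own level? What does each of the other levels say for the same closure? And what does the reaction energy look like at each of them?

Before any energy goes on the board we fix our convention: the level is B3LYP-D3(BJ)/def2-SVP in the gas phase and the energies are given in electronic energy, unless something else is named; a barrier is counted from the minimum at the reactant end of the path.

We take the barriers one level after another: on the geometries optimised at B3LYP-D3(BJ)/def2-SVP, the saddle point's and those of the minima on both sides, the barrier in electronic energy above the minimum at the reactant end of the path in the gas phase comes to 35.2 kcal/mol at B3LYP-D3(BJ)/def2-SVP, 36.0 kcal/mol at B3LYP/def2-SVP and 34.2 kcal/mol at ωB97M-V/def2-TZVP.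

Next to them we write the reaction energies, in the same order of levels. For the closed product the geometry's own level yields a reaction energy in electronic energy between the minima at the two ends of the path at B3LYP-D3(BJ)/def2-SVP in the gas phase that comes to 17.8 kcal/mol. The second entry on the board is a reaction energy in electronic energy between the minima at the two ends of the path at B3LYP/def2-SVP//B3LYP-D3(BJ)/def2-SVP in the gas phase that comes to 18.5 kcal/mol. The third entry is a reaction energy in electronic energy between the minima at the two ends of the path at ωB97M-V/def2-TZVP//B3LYP-D3(BJ)/def2-SVP in the gas phase that comes to 13.1 kcal/mol.

What remains are the shifts of the barrier against the geometry's own level. For the one, going from B3LYP-D3(BJ)/def2-SVP to B3LYP/def2-SVP//B3LYP-D3(BJ)/def2-SVP, in electronic energy in the gas phase, moves the barrier, counted from the minimum at the reactant end of the path, by 0.8 kcal/mol, which counts as about the same. For the other, going from B3LYP-D3(BJ)/def2-SVP to ωB97M-V/def2-TZVP//B3LYP-D3(BJ)/def2-SVP, in electronic energy in the gas phase, moves the barrier, counted from the minimum at the reactant end of the path, by 1.0 kcal/mol, which counts as about the same.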